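A: Start with the drawing, `C[C:3]1=[CH:4][C:9]2(C)N[N:7]12`. C9 carries a methyl group and sits in two small rings at once. One is a four-membered ring made of C3, C4, C9 and N7. The other is a three-membered ring made of C9, N7 and the nitrogen that bears hydrogen. C3 carries the other methyl group and is drawn with a double bond to C4.

B: And the product?

A: It is `C[c:3]1[cH:4][c:9](C)[nH][n:7]1`, a five-membered ring with both nitrogens in it. Only one bond is cut. C9-N7 breaks, and it is the edge that the two small rings share. The reacting atoms C9 and N7 at the transition state form a ring of three atoms with the bridging nitrogen.

B: What would one expect from the structures alone?

A: The forecaster reasoned that C9-N7 should be a weak bond, since two small rings share it and N7 has a lone pair next to another nitrogen lone pair. The forecaster argued that the orbital topology would still leave a real barrier, and it reasoned that the lone pairs should soften that barrier.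

B: And the position of the saddle point?

A: The forecaster expected a large release of energy on going to the product. The forecaster concluded that the transition state should therefore look like the reactant. The forecaster also expected the cleavage and the reorganization of the remaining ring bonds to flow into each other.

B: Then let us walk the path. Conventions, please.

A: On energies, what follows is electronic energy at B3LYP-D3(BJ)/def2-SVP in the gas phase wherever nothing else is named, with each barrier counted from the minimum at the reactant end of the path. On bonding, bond orders are Wiberg bond orders in the IAO basis.

B: Where does the shared edge stand near the reactant end?

A: The calculation gives a point there: at 7% of the stretch of the path in which the bonds change the electronic energy at B3LYP-D3(BJ)/def2-SVP in the gas phase is 7.0 kcal/mol above the minimum at the reactant end of the path, with C9-N7 at 1.57 Å (bond order 0.88).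

B: Next I would look for the top. How high is it?

A: The calculation gives a barrier of 23.2 kcal/mol in electronic energy above the minimum at the reactant end of the path at B3LYP-D3(BJ)/def2-SVP in the gas phase. On the same geometries it also gives a barrier of 24.5 kcal/mol in electronic energy above the minimum at the reactant end of the path at ωB97M-V/def2-TZVP//B3LYP-D3(BJ)/def2-SVP in the gas phase.

B: How does the guessed height compare?

A: On the height, the blind forecast of 22.0 kcal/mol for the barrier in electronic energy above the minimum at the reactant end of the path at B3LYP-D3(BJ)/def2-SVP in the gas phase came out 1.2 kcal/mol too low, which counts as a hit.

B: Where along the bond changes does that top lie?

A: By the calculation, the transition state comes at 77% of the stretch of the path in which the bonds change. For the bond itself, C9-N7 reaches half of its change at 69% of that stretch.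

B: So what of the guessed position?

A: On the position, the blind forecast that the transition state would be early does not hold: judged by how far the bond changes have come, the transition state is late.

B: Look beyond the top, toward the product end. What is left of the shared edge there?

A: The calculation has a point on that side: at 93% of the stretch of the path in which the bonds change the electronic energy at B3LYP-D3(BJ)/def2-SVP in the gas phase is 20.8 kcal/mol above the minimum at the reactant end of the path, with C9-N7 at 1.97 Å (bond order 0.26).

B: Is there any sign of a separate second phase on the way?

A: On the shape of the path, the blind forecast that the path would run in one stage holds: along the path the bonds change in one stage.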